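`CO[C:2](=[O:3])[N-:6][N+:9]#[C:8]c1ccc(Br)cc1`

Bonds to make and break in this one: C8-O3 is the bond to make, in `CO[C:2](=[O:3])[N-:6][N+:9]#[C:8]c1ccc(Br)cc1>>CO[c:2]1[o:3][c:8](-c2ccc(Br)cc2)[n:9][n:6]1`. The step drawn here, read from left to right, is a ring closure of an N-acyl nitrile imine to a 1,3,4-oxadiazole. The ring closes through the carbonyl oxygen of the alkoxycarbonyl group on nitrogen, not through that group's alkoxy oxygen.

Left side. The reactant is a single open-chain molecule, neutral overall, with two formal charges on neighbouring atoms: minus on N6, plus on N9. Along that chain O3, C2, N6, N9 and C8 run in sequence, with O3 and C8 at the two ends. The methoxy group sits on C2, the para-bromophenyl group on C8.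

Right side. The product is again a single molecule, neutral, and it carries no formal charges. Its new ring has five members: two adjacent nitrogens, two carbons and one oxygen. C8-O3 is the new bond, a single bond as the ring is drawn, and it joins the two ends of the chain, so a ring closes. O3 now has a bond to each of C2 and C8.

Nothing is drawn as cut outright. The other changes are changes of bond order, read from one way of writing the ring with localised bonds. C2-O3 drops to a single bond. N6-C2 rises to a double bond. C8-N9 is a triple bond in the reactant and a double bond in that written form of the ring.

Throughout this class one molecule becomes another; a reaction energy here is the product side's energy less the reactant side's, taken between the reactant and the product, each at its lowest located minimum; geometries, harmonic frequencies and energies are all computed at B3LYP-D3(BJ)/def2-SVP in the gas phase. This step's reaction energy: -22.5 kcal/mol in electronic energy, -21.0 kcal/mol with zero-point energy; the correction is +1.5 kcal/mol. Every vibration keeps some energy even at absolute zero, its zero-point energy; the number of molecules stays the same, so no free motion is traded for vibration: the correction comes from vibrations that have grown stiffer or softer. Over all 14,077 computed steps in which one molecule becomes another, whatever their class, none larger than 26 non-hydrogen atoms, around a median of 0.0 kcal/mol, four in five of the corrections lie from -0.9 kcal/mol to +1.8 kcal/mol; a step of an unknown class can go by its electronic reaction energy alone, give or take 1.8 kcal/mol. Among 134 counted steps of this class the median correction is +1.6 kcal/mol; +1.5 kcal/mol to +1.9 kcal/mol holds four in five; this step's own correction lies at the lower end of that range. To estimate the reaction energy with zero-point energy of a further step of this class, add 1.6 kcal/mol to its electronic reaction energy and allow 0.3 kcal/mol (how far that range reaches from its median); neither margin says how accurate a reaction energy is at this level: each measures the spread of the correction. Here the rule by the count of molecules leaves -22.5 kcal/mol as it stands, and the calculation gives -21.0 kcal/mol: a gap of 1.5 kcal/mol, inside that rule's margin of 1.8 kcal/mol. With the class's median instead, -22.5 kcal/mol plus 1.6 kcal/mol makes -20.9 kcal/mol, 0.1 kcal/mol away from the computed -21.0 kcal/mol, inside the class's margin of 0.3 kcal/mol; of the two the class's rule lands nearer. This step's electronic reaction energy is better taken from ωB97M-V/def2-TZVP, which on the same geometries gives -31.4 kcal/mol.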